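What does replacing the acetoxy group by an acetamido group do to the barrier and the transition state of this allyl ether rearrangement, which ends in a cyclohexadienone?

The acetamido member is drawn as `CC(=O)N[c:4]1[cH:3]cc[c:5]([O:2][CH2:11][CH:9]=[CH2:10])[cH:7]1>>CC(=O)N[C:4]1=[CH:3]C=C[C:5](=[O:2])[C@H:7]1[CH2:10][CH:9]=[CH2:11]`, and the acetoxy member as `CC(=O)O[c:4]1[cH:3]cc[c:5]([O:2][CH2:11][CH:9]=[CH2:10])[cH:7]1>>CC(=O)O[C:4]1=[CH:3]C=C[C:5](=[O:2])[C@@H:7]1[CH2:10][CH:9]=[CH2:11]`. In both, the varied group sits on C4. C4 is bonded to C7, the ring carbon that takes up the allyl end C10, and C7 is bonded to C5, which carries the ether oxygen O2. The varied group thus stands next to an atom that gains a bond. As drawn, C7-C10 forms, O2-C11 breaks and C5-O2 rises to a double bond. In the ring, C4-C7 and C7-C5 drop to single bonds, and C3-C4 rises to a double bond. In the allyl part, C9-C10 drops to a single bond and C11-C9 rises to a double bond.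

The forecaster expected both groups to push a lone pair from their heteroatom into the ring next to C7. It reasoned that the amide nitrogen would share its lone pair more willingly than the ester oxygen. It argued that the acetamido member should then build negative charge at C7 more readily. The forecaster mistakenly pictured the hydrogen on nitrogen leaning toward O2 as that oxygen took on carbonyl character, though the nitrogen is meta to O2 and too far away for a hydrogen bond. The forecaster concluded that the acetamido member would have the lower barrier, and it guessed the size of the gap as well.

Unless the sentence names something else, read every energy as electronic energy at ωB97M-V/def2-TZVP on geometries from B3LYP-D3(BJ)/def2-SVP in the gas phase and every barrier as measured from the minimum at the reactant end of the path. The blind forecast that the acetamido member would have the lower barrier holds: the barrier in electronic energy above the minimum at the reactant end of the path at ωB97M-V/def2-TZVP//B3LYP-D3(BJ)/def2-SVP in the gas phase for the acetoxy member, 39.1 kcal/mol, is higher than that for the acetamido member, 38.0 kcal/mol. As for the size of the gap, the blind forecast of 2.0 kcal/mol for the gap by which the acetamido member would lie below the other, both barriers taken in electronic energy above the minimum at the reactant end of the path at ωB97M-V/def2-TZVP//B3LYP-D3(BJ)/def2-SVP in the gas phase, came out 0.9 kcal/mol too large, which counts as a hit. In the calculation, the barrier in electronic energy above the minimum at the reactant end of the path at ωB97M-V/def2-TZVP//B3LYP-D3(BJ)/def2-SVP in the gas phase of the acetamido member lies 1.1 kcal/mol below that of the acetoxy member.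

Now the two transition states. The charges are IAO charges and the bond orders are of Wiberg's kind, in the IAO basis, at B3LYP-D3(BJ)/def2-SVP. The varied group stands next to C7. The bond to ask about now is C7-C10, the new bond at that carbon. The optimised structures have C7-C10 at 2.20 Å and O2-C11 at 2.10 Å at the transition state of the acetamido member and C7-C10 at 2.21 Å and O2-C11 at 2.16 Å at the transition state of the acetoxy member. The two members are about the same in the C7-C10 distance, the charge on C7, the charge on O2, the charge on C11 and the charge on C10, all at the transition state.

The other bond to ask about is O2-C11, the link from the ether oxygen to the allyl chain. At this bond, O2-C11 at the transition state of the acetamido member, 2.10 Å, is shorter than that bond at the transition state of the acetoxy member, 2.16 Å. Within each structure, at the transition state of the acetamido member, O2-C11 is further along than C7-C10, and at the transition state of the acetoxy member, C7-C10 is less advanced than O2-C11. Along the path, the transition state is central in both members.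

The step ends in the cyclohexadienone drawn above, and the reaction energy in electronic energy between the minima at the two ends of the path at ωB97M-V/def2-TZVP//B3LYP-D3(BJ)/def2-SVP in the gas phase for the acetoxy member, 9.1 kcal/mol, and that for the acetamido member, 8.4 kcal/mol, are about the same. The same structures also carry a barrier of 31.9 kcal/mol in electronic energy above the minimum at the reactant end of the path at B3LYP-D3(BJ)/def2-SVP in the gas phase for the acetamido member. The acetoxy partner shows a barrier of 33.5 kcal/mol in electronic energy above the minimum at the reactant end of the path at B3LYP-D3(BJ)/def2-SVP in the gas phase for the acetoxy member.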